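`CC(=O)[N-:2]/[N+:1](C)=[N:3]/C.C1CC1[CH:4]=[CH2:9]>>CC(=O)[N:2]1[N:1](C)[N:3](C)[CH2:9][C@@H:4]1C1CC1`

`CC(=O)[N-:2]/[N+:1](C)=[N:3]/C.COC(=O)O[CH:4]=[CH2:9]>>COC(=O)O[C@@H:4]1[N:2](C(C)=O)[N:1](C)[N:3](C)[CH2:9]1`

Each of the two reactions drawn here, read from left to right, is a 1,3-dipolar cycloaddition of an azimine to an alkene.

Start with what stays the same in both reactions, the cyclopropyl member and the methoxycarbonyloxy member: the first partner is the same azimine, an open chain of three nitrogens, N2, N1 and N3. N2 sits at one end and carries the acetyl group and the formal negative charge. N1, in the middle, carries a methyl group and the formal positive charge. N3, at the other end, carries a methyl group and is double-bonded to N1. The second partner in each case is an alkene with a double bond between C4 and C9. C9 is the unsubstituted methylene end, and C4 holds one hydrogen and the group that varies.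

In both members two bonds form, N3-C9 and N2-C4. N3-N1 drops to a single bond, and so does C9-C4. No atom leaves.

The one change sits directly on C4, an atom that takes on a new bond. In the cyclopropyl member, C4 is joined to one carbon of a three-membered carbon ring. In the methoxycarbonyloxy member, C4 is joined to an oxygen, and that oxygen is bonded to a carbonyl carbon that also carries a methoxy group.

Each product is a saturated five-membered ring, running N2, N1, N3, C9, C4, with no formal charges. The acetyl group stays on N2, the methyl groups stay on N1 and N3, and C4, now a stereocentre, keeps the varied group.

The barriers are given at B3LYP-D3(BJ)/def2-SVP, in the gas phase, all of them; the geometries come from B3LYP-D3(BJ)/def2-SVP for both kinds of energy, the harmonic frequencies from the same level; either member's barrier starts from the separated molecules; at 1.0 kcal/mol or less a gap counts as too close to call; a free energy here means 298.15 K and an ideal gas at 1 atm for every molecule; two freely moving molecules have become one body at the saddle point, which trades translation and rotation for vibration, and the free energy counts this trade where the electronic energy does not. The members are compared by their exo transition states, and the endo ones are left out.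

The cyclopropyl member comes to a barrier of 5.2 kcal/mol in electronic energy, the methoxycarbonyloxy member to one of 5.8 kcal/mol: 0.6 kcal/mol apart, and so too close to call.

The cyclopropyl member's barrier stands at 20.9 kcal/mol and the methoxycarbonyloxy member's at 22.1 kcal/mol in free energy: the cyclopropyl member has the lower barrier, by 1.2 kcal/mol.

The change from electronic energy to free energy moves the cyclopropyl member's barrier by +15.7 kcal/mol and the methoxycarbonyloxy member's by +16.3 kcal/mol: the gap (the methoxycarbonyloxy member's barrier less the cyclopropyl member's) goes from +0.6 kcal/mol to +1.2 kcal/mol and so moves by 0.6 kcal/mol.

With 189 pairs of 162 reactions of this class counted, the same change of the kind of energy moves a barrier by 15.6 kcal/mol in the median and a pair's gap by 0.5 kcal/mol, sizes without sign; eight of ten gaps move by 1.0 kcal/mol or less; among the 117 pairs with a called gap in electronic energy the order is the same in free energy for 98, the other way round for none and too close to call for 19; this pair is among those counted.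

Where a further pair of the class comes in, carry the gap over from electronic energy to free energy unchanged and allow 1.0 kcal/mol, which covers eight cases of ten; the barriers themselves move at least twice as far: 15.6 kcal/mol in the median against 0.5 kcal/mol; what is counted is what the change of the kind of energy does to a pair's gap, not the error of the harmonic treatment.

The gap of this pair moves by 0.6 kcal/mol, which lies within the 1.0 kcal/mol that covers eight cases of ten; in electronic energy the two are too close to call; in free energy the cyclopropyl member has the lower barrier.

How often such an estimate holds was counted on some computed cases of the class; for further cases it may hold less often.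

On the same geometries the more reliable ωB97M-V/def2-TZVP gives electronic barriers of 12.4 kcal/mol for the cyclopropyl member and 13.3 kcal/mol for the methoxycarbonyloxy member.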